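`CC[N:6]=[N+:7]=[N-:8].COB(OC)[C:3]#[CH:2]`

Notes to self on the azide plus alkyne step. The ring in which the bonds change at the saddle point has five atoms: N6, N7, N8, C3 and C2. The whole thing is `CC[N:6]=[N+:7]=[N-:8].COB(OC)[C:3]#[CH:2]>>CC[n:6]1[n:7][n:8][c:3](B(OC)OC)[cH:2]1`.

Reading the structures. The azide `CC[N:6]=[N+:7]=[N-:8]` carries its ethyl group on N6, and N8 is the terminal nitrogen with the formal negative charge; N7 in the middle has the formal positive charge. The alkyne `COB(OC)[C:3]#[CH:2]` has the boron with its two methoxy groups on C3, while C2 bears the hydrogen. In the product `CC[n:6]1[n:7][n:8][c:3](B(OC)OC)[cH:2]1` N6 is joined to C2 and N8 to C3. Two bonds form: N6-C2 is a new bond, and N8-C3 is a new bond. No bond breaks outright. The boron group ends up on the ring carbon next to N8, and the ethyl group stays on N6 beside the carbon that bears hydrogen.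

The saddle point and the minima on both sides of it were optimised once only. Every other level named below is a single point on those same structures. Convention for all the energies that come next: the level is B3LYP-D3(BJ)/def2-SVP in the gas phase and the energies are given in electronic energy, unless something else is named; a barrier is counted from the complex of the two partners.

What is open: how high is the barrier, and how does its value differ when these structures are evaluated at another level? What does each change of level do to the number?

Shifts, one level at a time, taking the basis set change within the same functional name as the starting entry. In the calculation, going from B3LYP-D3(BJ)/def2-SVP to B3LYP-D3(BJ)/def2-TZVP//B3LYP-D3(BJ)/def2-SVP, in electronic energy in the gas phase, raises the barrier, counted from the complex of the two partners, by 2.4 kcal/mol. Next entry: going from B3LYP-D3(BJ)/def2-SVP to M06-2X/6-31G(d)//B3LYP-D3(BJ)/def2-SVP, in electronic energy in the gas phase, raises the barrier, counted from the complex of the two partners, by 3.5 kcal/mol. For the same name with the other basis set, going from B3LYP-D3(BJ)/def2-SVP to M06-2X/def2-TZVP//B3LYP-D3(BJ)/def2-SVP, in electronic energy in the gas phase, raises the barrier, counted from the complex of the two partners, by 6.3 kcal/mol. And for the remaining level, going from B3LYP-D3(BJ)/def2-SVP to ωB97X-D/6-311+G(d,p)//B3LYP-D3(BJ)/def2-SVP, in electronic energy in the gas phase, raises the barrier, counted from the complex of the two partners, by 4.4 kcal/mol.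

Now the barriers themselves, same order of levels, worth keeping side by side for when I quote one of them: with the saddle point and the minima on both sides kept as optimised at B3LYP-D3(BJ)/def2-SVP, the barrier in electronic energy above the complex of the two partners in the gas phase comes to 16.3 kcal/mol at B3LYP-D3(BJ)/def2-SVP, 18.6 kcal/mol at B3LYP-D3(BJ)/def2-TZVP, 19.8 kcal/mol at M06-2X/6-31G(d), 22.6 kcal/mol at M06-2X/def2-TZVP and 20.7 kcal/mol at ωB97X-D/6-311+G(d,p).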